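A: How high is the barrier in this step?

B: Start from the drawing. `[Rh+2:5]<-1<-2<-3<-4([O:6]C(C)=[O:4])(<-[cH]5[cH]1[cH-]2[cH]4[cH]53)<-[n:3]1c(=O)[nH]c(-c2ccc(cc2)Cl)cc1-c1[cH:1]cccc1O>>[Rh+2:5]<-1<-2<-3<-4<-5(<-[O:6]=C([OH:4])C)(<-[cH]6[cH]2[cH]3[cH]4[cH-]65)[c:1]2cccc(c2-c2[n:3]1c([nH]c(c2)-c1ccc(Cl)cc1)=O)O`

A: What happens here is a carbon-hydrogen cleavage at rhodium in which a bound carboxylate takes the hydrogen.

B: By the drawing, Rh5-C1 and H1-O4 form, and C1-H1 breaks.

A: What supplied the numbers?

B: The neural network potential OrbMol v2 produced the structures and energies.

A: On to the metal. In the starting complex Rh5 holds cyclopentadienyl and acetate. N3 of the pyrimidinone ring is also bonded to Rh5, and the aryl ring on its neighbouring carbon carries C1, with a hydroxyl group on the other ortho carbon.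

B: At the start C1 touches Rh5, though no bond is drawn. The new bond completes a five-membered ring through N3.

A: The complex is a singly charged cation, computed without a counterion. The start is the form with one arm of the carboxylate free, and the cost of getting there from the chelate is left out. Now the forecast.

B: The forecaster saw the drawing, the kind of step and a note on the starting form, and no number. It took the metal for a cationic half-sandwich rhodium centre, made quite electrophilic by a bare cyclopentadienyl ring that donates less than a permethylated one. It reasoned that N3 anchored the aryl ring with C1 already leaning on Rh5, and that O4, the free oxygen of the acetate held through O6, pointed toward H1 for a six-membered ambiphilic proton transfer. With the start already pre-organised, it judged that little reorganisation remained and called the barrier small. It gave the far hydroxyl group little direct effect. For the energy change it weighed a strong rhodium-aryl bond and an oxygen-hydrogen bond against a carbon-hydrogen bond and a rhodium-acetate bond, and thought an acetate on a cation in the gas phase so stable that the process came out about thermoneutral, perhaps slightly downhill. It pictured a saddle point somewhat late in metal-carbon bonding, with Rh5 and C1 nearly bonded, C1-H1 clearly stretched and the proton partway toward O4.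

A: And the calculation?

B: OrbMol v2 aims to copy ωB97M-V/def2-TZVPD; a small network taught at this level on similar steps corrected its electronic energies.

A: Zero-point energy is missing from the electronic energies, and a hydrogen moves in this step.

B: The scale is gas-phase electronic energy, from the first minimum.

A: The path makes a climb of 4.0 kcal/mol to the saddle point.

B: The path began from a single initial conformer.

A: The guess for the barrier, 8.0 kcal/mol, ended up 4.0 kcal/mol too high.

B: The second minimum sits 18.5 kcal/mol below the first. The end minimum then faces a return barrier of 22.5 kcal/mol.

A: For the end minus the start the forecast came to -1.0 kcal/mol, 17.5 kcal/mol too high.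

B: Rh5-C1 runs from 2.57 Å at the outset to 2.22 Å at the top and to 2.02 Å at the finish. On Rh5-C1 in the transition structure the forecaster offered 2.14 Å, which is 0.08 Å too short.

A: C1-H1 is 1.08 Å at the outset and 1.27 Å at the top. On C1-H1 at the transition state the forecaster named 1.36 Å, which is 0.09 Å too long.

B: H1-O4 is 1.42 Å at the top and 0.98 Å at the finish. The angle C1-H1-O4 measures 160° at the top.

A: Rh5-O6 passes from 2.02 Å through 2.06 Å at the top to 2.14 Å. The angle O6-Rh5-C1 is 102° at the top.

B: The angle N3-Rh5-C1 goes from 77° at the top to 78° at the finish.

A: The remaining steps of the cycle were left out.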